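A: The forecaster's first thought on seeing the structures was that one molecule and heat alone should be enough.

B: Show me the drawing.

A: Here it is: `[O:6]([C:7](=[O:8])N1c2cc([N+](=O)[O-])nn2C[C@H](OCc2ccc(cc2)OCc2ccccc2)C1)[C:4](C)([CH3:2])C>>C[C:4](C)=[CH2:2].c1(cc2N(C[C@@H](OCc3ccc(OCc4ccccc4)cc3)Cn2n1)[C:7](=[O:6])[OH:8])[N+]([O-])=O`.

A: As drawn, the step is a loss of isobutene from a tert-butyl carbamate.

B: Which atoms matter?

A: C4 carries two methyl groups and C2, and O6 joins it to C7. C7 bears O8 and a ring nitrogen. C4-O6 and C2-H2 break, and O8-H2 forms.

B: What did the forecaster make of C4?

A: The forecaster reasoned that a tertiary centre would carry positive charge very well. It expected a strongly ion-pair-like transition state. The forecaster pictured a cation-like fragment loosely bound to a developing carbamate anion. It expected the stretching of C4-O6 to run far in front. The proton of the acidified methyl group would then go to the basic O8.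

B: And the ring nitrogen?

A: The forecaster thought its lone pair should feed the carbonyl and make O8 more basic. It reasoned that the electron-poor ring with its nitro group would divert part of that donation. That diversion should make the carbamate a somewhat better leaving group. The two effects should roughly offset each other, perhaps with a slight net lowering.

B: And the height of the barrier?

A: The forecaster argued that charge separation would get no help in the gas phase and that the barrier would remain high. It expected a small entropy gain from the loosened transition state to trim the free energy a little.

B: The geometry?

A: The forecaster expected C4-O6 to be stretched well beyond a primary or secondary ester case. It expected H2 to be in mid-transfer and nearer to C2 than a symmetric position would put it, because heterolysis should dominate.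

B: Now the calculation.

A: The origin of both geometries and energies is OrbMol v2, which is a neural network potential. The potential imitates ωB97M-V/def2-TZVPD. Electronic energies were corrected by a small network trained on like steps at the potential's target DFT level.

A: Numbers mean gas-phase free energy (low modes treated after Grimme, 298 K, 1 atm), counted from the path's first minimum.

B: What does the step cost overall?

A: The two sides differ by an 8.1 kcal/mol reaction energy between the minima at either end, the products staying together as one complex.

B: How high is the barrier?

A: The calculation arrives at an activation barrier of 33.5 kcal/mol. The blind forecast of 35.0 kcal/mol for the barrier lay 1.5 kcal/mol too high. A single starting conformer underlies the barrier.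

B: Take the bond that breaks at O6.

A: The optimised structures give C4-O6 of length 1.47 Å in the path's first minimum. Next comes C4-O6 at 2.28 Å at the saddle; the forecast of 2.40 Å for C4-O6 ended up 0.12 Å too long.

B: What do the bonds around the reacting atoms look like at the transition state?

A: The Wiberg bond orders stem from GFN2-xTB. Around O6 the calculation gives a bond order of 0.15 for C4-O6 at the saddle point and a bond order of 1.47 for O6-C7. Around O8 stand a bond order of 1.36 for C7-O8 and a bond order of 0.25 for O8-H2. Around C2 come a bond order of 1.36 for C4-C2 and a bond order of 0.56 for C2-H2.

B: And where does H2 stand in lengths?

A: Its bond to O8 shows O8-H2 of length 1.45 Å in the transition structure, against O8-H2 at 0.98 Å at the end of the path. The carbon side gives C2-H2 of length 1.09 Å in the path's first minimum, then C2-H2 at 1.24 Å in the transition state. On the methyl hydrogen, the guess of 1.27 Å for C2-H2 proved 0.03 Å too long. Thermal terms were taken from the potential without the correction.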